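What happens to the atoms when these two molecules meet, and how high is the barrier between them?

Start with the groups that sit on the reacting atoms in the reaction as drawn: `CC[C:1]#[N+:4][O-:9].CC/[CH:5]=[CH:8]/C=O>>CC[C:1]1=[N:4][O:9][C@@H:5](CC)[C@@H:8]1C=O`.

As drawn, from left to right, this step is a 1,3-dipolar cycloaddition of a nitrile oxide to an alkene.

Let us read the left-hand molecule along its chain. An ethyl group sits on C1, and C1 carries a triple bond to N4. N4 holds a formal positive charge and is joined to O9, which holds a formal negative charge and bears nothing else. The ethyl group is therefore the one substituent on this three-atom chain.

Now take the second molecule. Its double bond lies between C5 and C8, and each of these two carbons carries one hydrogen. C5 also bears an ethyl group, while C8 bears a formyl group, so the aldehyde carbon stands directly next to a reacting atom. The double bond is drawn trans, with the ethyl group and the formyl group across it from each other.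

With those groups in place, we can follow the bonds. Two bonds form. C1-C8 forms between the carbon end of the chain and the carbon that holds the formyl group. O9-C5 forms between the oxygen end of the chain and the carbon that holds the ethyl group. C1-N4 drops to a double bond. C8-C5 drops to a single bond. The formyl group and both ethyl groups keep all their own bonds. At the saddle point, C1, N4, O9, C5 and C8 form a ring of five atoms.

What is new in the product is a closed ring through those same atoms, in which N4 and O9 carry no formal charge. C5 and C8 each keep their hydrogen and substituent, and both are drawn as stereocentres.

Both barriers count from the separated molecules, at B3LYP-D3(BJ)/def2-SVP in the gas phase, with geometries and harmonic frequencies of that level; in this class two molecules meet at the saddle point.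

Added here is the change in zero-point energy, the energy that a molecule's vibrations keep even at absolute zero.

5.1 kcal/mol in electronic energy, 5.9 kcal/mol with zero-point energy: a correction of +0.8 kcal/mol.

1,460 reactions of the class are counted: their median correction is +0.8 kcal/mol, and four of five run from +0.2 kcal/mol to +1.2 kcal/mol.

Among these reactions a correction of +0.8 kcal/mol brought the electronic barrier to the one with zero-point energy, within a margin of 0.6 kcal/mol, in at least four cases in five.

5.1 kcal/mol plus 0.8 kcal/mol makes 5.9 kcal/mol; computed: 5.9 kcal/mol; the gap, 0.0 kcal/mol, lies inside the margin.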